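Which bonds have to change when the two molecules in `c1ccc([C:8]#[N+:7][CH2-:1])cc1.Fc1cccc([C:3]#[CH:4])c1>>Fc1cccc([C:3]2=[CH:4][C:8](c3ccccc3)=[N:7][CH2:1]2)c1` join?

Two bonds have to be made, C8-C4 and C1-C3, and no bond has to be broken outright. The step drawn here, read from left to right, is a 1,3-dipolar cycloaddition of a nitrile ylide to an alkyne.

Take the nitrile ylide, `c1ccc([C:8]#[N+:7][CH2-:1])cc1`, atom by atom. Its reacting chain runs through three heavy atoms: C8, N7 and C1. C8 carries an unsubstituted phenyl ring and a triple bond to N7. N7 bears the formal positive charge and has a single bond to C1. C1 is a methylene end, with two hydrogens and the formal negative charge.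

Now the alkyne, `Fc1cccc([C:3]#[CH:4])c1`. Its two reacting atoms are C3 and C4, joined by a triple bond. C4 is the terminal carbon and carries one hydrogen. C3 carries an aryl ring, a phenyl ring with a fluorine meta to the point of attachment. No bond to that fluorine changes.

As drawn, C8 pairs with C4, the alkyne carbon that bears the hydrogen, and the methylene end C1 pairs with C3, the alkyne carbon that bears the aryl ring. C4-C3, a triple bond in the alkyne, drops to a double bond.

The product, `Fc1cccc([C:3]2=[CH:4][C:8](c3ccccc3)=[N:7][CH2:1]2)c1`, has a new five-membered ring of C1, C3, C4, C8 and N7, and it is neutral as drawn: the formal charges on N7 and C1 are gone. C1 keeps its two hydrogens and now stands between N7 and C3. C3 bears the fluorinated aryl ring, C4 its hydrogen and C8 the phenyl ring, and C8 has a double bond to N7.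

B3LYP-D3(BJ)/def2-SVP, gas phase, for energies, geometries and harmonic frequencies alike; in this class two molecules meet at the saddle point, and both barriers count from the separated molecules. Zero-point energy is what a molecule's vibrations keep at absolute zero; a barrier takes in its change from starting point to saddle point. In electronic energy 3.8 kcal/mol, with zero-point energy 4.2 kcal/mol: this reaction's correction comes to +0.4 kcal/mol. 31 reactions counted for the class: a median correction of +0.7 kcal/mol, four in five between +0.4 kcal/mol and +1.1 kcal/mol. Adding 0.7 kcal/mol to the electronic barrier of each of these reactions gave the one with zero-point energy to within 0.4 kcal/mol in at least four cases in five: the margin to keep. Here: 3.8 kcal/mol plus 0.7 kcal/mol makes 4.5 kcal/mol, against 4.2 kcal/mol computed: 0.3 kcal/mol apart, inside the margin.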